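`C[O:2][CH:5](N)[C-:7]=[NH2+:6]`

A: Start with the bonds. C7-O2 forms and C5-O2 breaks. The methoxy oxygen O2 leaves C5 and ends up on the neighbouring carbon C7.

B: Show me both ends, with labels.

A: The reactant is `C[O:2][CH:5](N)[C-:7]=[NH2+:6]`, the product `C[O:2]/[C:7]([NH2:6])=[CH:5]/N`. In the reactant C5 carries the methoxy group, an amino group and one hydrogen. C7 is drawn with a negative formal charge and a double bond to N6, and N6 bears the positive charge.

B: And in the product the charges are gone. N6 is a plain amino nitrogen on C7, and the double bond is drawn between C5 and C7.

A: Yes. As drawn, N6-C7 drops to a single bond and C5-C7 rises to a double bond. So four bonds change in all, and O2 moves from one carbon to the adjacent one.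

B: O2, C5 and C7 are then the reacting atoms. What ring do they make at the saddle point?

A: A ring of three atoms, with O2 bridging the two carbons.

B: Then my questions. How high is the climb? Where on the path does the transition state lie? Does the oxygen let go of C5 as it takes hold of C7, or is there a separate stage for each? And how are you counting bonding?

A: On the last one, bond orders are Wiberg bond orders in the IAO basis. For the energies, barriers are counted from the minimum at the reactant end of the path; unless something else is named they are given in electronic energy, in the gas phase, at B3LYP-D3(BJ)/def2-SVP.

B: Fine. Walk the path from the reactant end. Take a place where O2 is between the two carbons, and tell me how it is held on each side.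

A: There the calculation gives this state of the bridge: 52% into the stretch of the path in which the bonds change, the electronic energy at B3LYP-D3(BJ)/def2-SVP in the gas phase stands at 31.4 kcal/mol above the minimum at the reactant end of the path; C7-O2 is 1.97 Å long (bond order 0.34), C5-O2 is 1.88 Å long (0.46).

B: Is that the top?

A: The calculation places the top a little further on: the transition state lies at 59% of the stretch of the path in which the bonds change. By the bond changes, judged by how far the bond changes have come, the transition state is central.

B: And the height there?

A: The calculation gives a 32.4 kcal/mol barrier in electronic energy above the minimum at the reactant end of the path at B3LYP-D3(BJ)/def2-SVP in the gas phase. On the same geometries, the second method gives a 36.9 kcal/mol barrier in electronic energy above the minimum at the reactant end of the path at ωB97M-V/def2-TZVP//B3LYP-D3(BJ)/def2-SVP in the gas phase.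

B: At that saddle point, which of the two oxygen bonds has come further?

A: According to the bond orders, C5-O2 is further along than C7-O2 at the transition state.

B: Can you locate each bond's midpoint along the way?

A: For the breaking bond, C5-O2 reaches half of its change at 49% of the stretch of the path in which the bonds change. For the forming one, C7-O2 reaches half of its change at 64% of that stretch.

B: Does that mean separate stages, with a resting place between?

A: The calculation finds that along the path the bonds change in one stage.

B: Then go to the far end of the stretch. What I want to see there is whether O2 still has any hold on C5, how it sits on C7, and where the energy stands.

A: At that end the calculation shows the following for the oxygen and its two carbons: 100% into the stretch of the path in which the bonds change, the electronic energy at B3LYP-D3(BJ)/def2-SVP in the gas phase stands at 5.9 kcal/mol above the minimum at the reactant end of the path; C7-O2 is 1.50 Å long (bond order 0.86), C5-O2 is 2.18 Å long (0.04).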